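Two bonds have to be made in `Clc1ccc([C:3]#[N+:8][S-:2])cc1.C[C:9]#[C:1]Br>>C[c:9]1[s:2][n:8][c:3](-c2ccc(Cl)cc2)[c:1]1Br`: C3-C1 and S2-C9. None has to be broken outright, and the product holds every atom of both reactants, so nothing leaves. One reactant is a nitrile sulfide. In it C3 carries the para-chlorophenyl group and is triply bonded to N8, N8 bears the formal positive charge, and S2, bonded to N8 alone, bears the formal negative charge. The other reactant is a bromoalkyne, in which C9 carries the methyl group, C1 carries the bromine, and the two carbons are triply bonded. The ends of the chain C3, N8, S2 are the atoms that take up the new bonds: C3 bonds to C1, the bromine-bearing carbon, and S2 bonds to C9, the methyl-bearing carbon. The sulfur-nitrogen link stays in place on both sides of the arrow. The product is an isothiazole, a five-membered ring holding one sulfur, one nitrogen and three carbons. Three of its ring atoms come from the nitrile sulfide and two from the alkyne. Read around the ring, the atoms run S2, N8, C3, C1, C9 and back to S2, so the aryl group and the bromine stand on neighbouring carbons, and the methyl group stands on the carbon next to sulfur. C1 keeps its bromine and C9 keeps its methyl group, and the formal charges on N8 and S2 are gone from the product as drawn. The chlorine stands on the aryl ring, para to C3, and takes no part in the change. C3-C1 and S2-C9 form in the same step. No structure was relaxed in a solvent: each number there rests on single points at the gas-phase geometries and is set against the gas phase; energies are electronic, at B3LYP-D3(BJ)/def2-SVP, the barrier counted from the complex of the two partners; 0.5 kcal/mol or less counts as about the same. The calculation finds a barrier of 17.1 kcal/mol in the gas phase for this step. With the conductor-like model, acetonitrile raises the barrier by 1.2 kcal/mol; toluene raises it by 0.6 kcal/mol. With SMD, acetonitrile raises the barrier by 1.0 kcal/mol; toluene raises it by 0.6 kcal/mol. The conductor-like model and SMD lie within 0.5 kcal/mol of each other in the barrier, for each solvent. By charge is meant the IAO charge. The labelled atoms are, as drawn, C3, N8 and S2 of the nitrile sulfide and C9 and C1 of the alkyne; at them C3-C1 and S2-C9 form, and C3-N8 and C1-C9 pass from triple bonds to ring bonds. The labelled atoms bear about as much charge, whatever its sign, at the transition state as at the reactant end of the path. Of every 100 steps computed alike whose labelled atoms bear about as much charge, signs aside, at the transition state, acetonitrile in the conductor-like model lowers the barrier in 47, leaves it about the same in 35 and raises it in 18: this step is one of the 18 with the higher barrier; in SMD acetonitrile raises this step's barrier.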